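`CC[N:9](/[CH:1]=[N:2]/c1cccc(Cl)c1)[C:6](C)=O`

Let us start with the left side of the board. N9 carries three groups: an ethyl group, the acetyl group through its carbonyl carbon C6, and C1. C1 bears one hydrogen and is double-bonded to N2, and N2 carries a meta-chlorophenyl ring. The step as drawn is `CC[N:9](/[CH:1]=[N:2]/c1cccc(Cl)c1)[C:6](C)=O>>CC/[N:9]=[CH:1]/[N:2](c1cccc(Cl)c1)[C:6](C)=O`.

The step drawn here, read from left to right, is a 1,3-shift of an acyl group between the two nitrogens of an amidine.

So C6-N2 forms and C6-N9 breaks, while N9-C1 rises to a double bond and C1-N2 drops to a single bond. From these structures one would expect C6 to turn tetrahedral on the way over, with both nitrogens partly bonded to it. The forecaster reasoned that N9 would have to give up the delocalization of its lone pair into the carbonyl. The forecaster argued that a tight ring at the saddle point would add to that cost. It judged that the amidine framework would spare the step any large conformational penalty.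

For the end of the path, the forecaster reasoned that N9 with its ethyl group would be a strong donor into the amide. It thought that the lone pair of N2 would already be shared with the aryl ring. The forecaster expected a weaker amide in the product, offset in part by an alkyl-substituted imine. It concluded that the step would end uphill on balance.

Now we need a common convention: unless the sentence names something else, read every energy as electronic energy at ωB97M-V/def2-TZVP on geometries from B3LYP-D3(BJ)/def2-SVP in the gas phase and every barrier as measured from the reactant at its lowest located minimum.

We begin with the bare electronic energy, where the calculation arrives at a barrier that comes to 40.9 kcal/mol above the reactant at its lowest located minimum, in electronic energy at ωB97M-V/def2-TZVP//B3LYP-D3(BJ)/def2-SVP in the gas phase.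

The blind forecast of 27.0 kcal/mol for the barrier in electronic energy above the reactant at its lowest located minimum at ωB97M-V/def2-TZVP//B3LYP-D3(BJ)/def2-SVP in the gas phase lies 13.9 kcal/mol under the calculated value.

Let us go through the other kinds of energy in turn. With the zero-point term on the board, we have a barrier that comes to 38.7 kcal/mol above the reactant at its lowest located minimum, in electronic energy with zero-point energy at ωB97M-V/def2-TZVP//B3LYP-D3(BJ)/def2-SVP in the gas phase. The next column holds a barrier that comes to 38.8 kcal/mol above the reactant at its lowest located minimum, in enthalpy at ωB97M-V/def2-TZVP//B3LYP-D3(BJ)/def2-SVP in the gas phase.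

The free energy of activation is the difference in Gibbs free energy between the saddle point and the starting minimum, the quantity that enters the rate constant of a step.

For this step we write down a barrier that comes to 38.5 kcal/mol above the reactant at its lowest located minimum, in free energy (harmonic, 1 atm) at ωB97M-V/def2-TZVP//B3LYP-D3(BJ)/def2-SVP in the gas phase. On the smaller basis we can also follow the shift itself: going from electronic energy to free energy (harmonic, 1 atm) at B3LYP-D3(BJ)/def2-SVP in the gas phase lowers the barrier, counted from the reactant at its lowest located minimum, by 2.4 kcal/mol. Treating the low modes differently, we get a barrier that comes to 38.7 kcal/mol above the reactant at its lowest located minimum, in free energy (low modes after Grimme, 1 atm) at ωB97M-V/def2-TZVP//B3LYP-D3(BJ)/def2-SVP in the gas phase. The change of standard state gives a barrier that comes to 38.5 kcal/mol above the reactant at its lowest located minimum, in free energy (harmonic, 1 M) at ωB97M-V/def2-TZVP//B3LYP-D3(BJ)/def2-SVP in the gas phase. With both changes in place, we have a barrier that comes to 38.7 kcal/mol above the reactant at its lowest located minimum, in free energy (low modes after Grimme, 1 M) at ωB97M-V/def2-TZVP//B3LYP-D3(BJ)/def2-SVP in the gas phase.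

From where are we counting? Every barrier so far starts from the reactant at its lowest located minimum. The path has its own starting minimum, and from there we find a barrier that comes to 37.7 kcal/mol above the minimum at the reactant end of the path, in electronic energy at ωB97M-V/def2-TZVP//B3LYP-D3(BJ)/def2-SVP in the gas phase.

Where does the step lead?

The path ends with a reaction energy of 5.7 kcal/mol between the minima at the two ends of the path, in electronic energy at ωB97M-V/def2-TZVP//B3LYP-D3(BJ)/def2-SVP in the gas phase.

We also note a reaction energy of 6.9 kcal/mol between the minima at the two ends of the path, in electronic energy at B3LYP-D3(BJ)/def2-SVP in the gas phase.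

The step shows a reaction energy of 5.1 kcal/mol between the reactant and the product, each at its lowest located minimum, in electronic energy at ωB97M-V/def2-TZVP//B3LYP-D3(BJ)/def2-SVP in the gas phase.

The blind forecast of 2.0 kcal/mol for the reaction energy in electronic energy between the reactant and the product, each at its lowest located minimum at ωB97M-V/def2-TZVP//B3LYP-D3(BJ)/def2-SVP in the gas phase lies 3.1 kcal/mol under the calculated value.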